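What can be read off the drawing before any energy is asked for? In `CO/[CH:3]=[CH:9]/[CH:5]=[CH2:1]` a methoxy group sits on C3, one end of the four-carbon chain C3, C9, C5, C1, and the other end, C1, is a plain methylene. In `O=C[CH:6]=[CH2:2]` the aldehyde group sits on C6, and C2 is the methylene end. The product `CO[C@H:3]1[CH:9]=[CH:5][CH2:1][C@H:6](C=O)[CH2:2]1` holds a ring of six atoms. C1-C6 forms and C3-C2 forms. C5-C9 rises to a double bond, while C1-C5, C9-C3 and C6-C2 each drop to a single bond. The transition state treated is the exo one, with the enal s-cis.

What would one guess from that alone? The forecaster reasoned that the methoxy group feeds electron density into the diene and that the aldehyde group draws it out of the enal. It thought that this pairing of the two partners should bring the barrier below that of an unsubstituted pair. For the reaction energy the forecaster argued that two pi bonds are traded for two sigma bonds in a six-membered ring, and it expected the loss of conjugation on both partners to trim the release only slightly.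

Which convention must be fixed before a number means anything? Here it is: unless something else is named, an energy here is an electronic energy at ωB97M-V/def2-TZVP on geometries from B3LYP-D3(BJ)/def2-SVP in the gas phase, and a barrier is counted from the separated molecules. The calculation gives a barrier of 19.0 kcal/mol in electronic energy above the separated molecules at ωB97M-V/def2-TZVP//B3LYP-D3(BJ)/def2-SVP in the gas phase. On the height of the climb, the blind forecast of 16.0 kcal/mol for the barrier in electronic energy above the separated molecules at ωB97M-V/def2-TZVP//B3LYP-D3(BJ)/def2-SVP in the gas phase came out 3.0 kcal/mol too low. On the energy of the whole step, the blind forecast of -36.0 kcal/mol for the reaction energy in electronic energy between the separate, relaxed molecules of the two sides at ωB97M-V/def2-TZVP//B3LYP-D3(BJ)/def2-SVP in the gas phase came out 5.2 kcal/mol too high.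

What happens to that one saddle point when the kind of energy changes? With vibrations in the count, going from electronic energy to electronic energy with zero-point energy raises the barrier by 1.6 kcal/mol. Next, going from electronic energy to enthalpy moves the barrier by 0.8 kcal/mol, which counts as about the same. The free energy is another matter: going from electronic energy to free energy (harmonic, 1 atm) raises the barrier by 14.2 kcal/mol. With the low modes treated after Grimme the calculation gives a barrier of 33.8 kcal/mol in free energy (low modes after Grimme, 1 atm) above the separated molecules at ωB97M-V/def2-TZVP//B3LYP-D3(BJ)/def2-SVP in the gas phase. A free energy also needs a reference concentration, and the standard state used for dissolved species is one mole per litre in place of the pressure of one atmosphere. At that standard state, going from electronic energy to free energy (low modes after Grimme, 1 M) raises the barrier by 12.9 kcal/mol.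

And from where is the count begun? The two partners can form a complex ahead of the saddle point, and from it the calculation gives a barrier of 18.6 kcal/mol in electronic energy above the complex of the two partners at ωB97M-V/def2-TZVP//B3LYP-D3(BJ)/def2-SVP in the gas phase. In free energy from the same zero it gives a barrier of 21.1 kcal/mol in free energy (low modes after Grimme, 1 atm) above the complex of the two partners at ωB97M-V/def2-TZVP//B3LYP-D3(BJ)/def2-SVP in the gas phase. At the level of the geometries, counted from the complex of the two partners the barrier in electronic energy at B3LYP-D3(BJ)/def2-SVP in the gas phase is 2.2 kcal/mol higher than counted from the separated molecules. The depth of the complex is no sharp number here: in a double-zeta basis close partners borrow each other's basis functions, and that lowers both the complex and the transition state by a few kcal/mol against the separated molecules.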